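Which groups sit on the reacting atoms of `COC(=O)[N:3]=[N+:7]=[N-:4].C1CC([CH:8]=[CH2:6])C1>>COC(=O)[N:3]1[N:7]=[N:4][CH2:6][C@H:8]1C1CCC1`? N3 of the azide carries the ester group, and N4 is the bare terminal nitrogen. C8 of the alkene carries the cyclobutyl ring, and C6 is a methylene end. Two bonds form, N3-C8 and N4-C6. The product holds a five-membered ring. C8-C6 drops to a single bond, and N3-N7 drops to a single bond as well.

The step drawn here, read from left to right, is a 1,3-dipolar cycloaddition of an azide to an alkene.

What should this cost, and what should it release? The forecaster assumed a typical climb for an azide meeting an unactivated alkene. It reasoned that the ester group would trim that climb. It reasoned that the cyclobutyl ring beside the ester-bearing nitrogen would add some of it back. The forecaster reasoned that two new single bonds would replace one carbon-carbon pi bond and one nitrogen-nitrogen pi bond. It expected a release of energy tempered by the lost conjugation between the ester and the azide.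

How high is the climb itself? The level is ωB97M-V/def2-TZVP//B3LYP-D3(BJ)/def2-SVP in the gas phase, the energies are given in electronic energy and a barrier is counted from the separated molecules, unless something else is named. The calculation gives a barrier of 19.1 kcal/mol at ωB97M-V/def2-TZVP//B3LYP-D3(BJ)/def2-SVP in the gas phase, in electronic energy, above the separated molecules. The blind forecast of 19.0 kcal/mol for the barrier in electronic energy above the separated molecules at ωB97M-V/def2-TZVP//B3LYP-D3(BJ)/def2-SVP in the gas phase lies 0.1 kcal/mol under the calculated value and counts as a hit.

Does that figure stay put when the kind of energy changes? Zero-point energy comes first, with a barrier of 20.0 kcal/mol at ωB97M-V/def2-TZVP//B3LYP-D3(BJ)/def2-SVP in the gas phase, in electronic energy with zero-point energy, above the separated molecules. Enthalpy is next, with a barrier of 19.6 kcal/mol at ωB97M-V/def2-TZVP//B3LYP-D3(BJ)/def2-SVP in the gas phase, in enthalpy, above the separated molecules. Free energy brings a barrier of 32.2 kcal/mol at ωB97M-V/def2-TZVP//B3LYP-D3(BJ)/def2-SVP in the gas phase, in free energy (harmonic, 1 atm), above the separated molecules.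

The treatment of low modes after Grimme gives each vibration an entropy between that of a harmonic oscillator and that of a free rotor, the softer the vibration the closer to the rotor, while zero-point energy and enthalpy stay harmonic. This treatment yields a barrier of 33.3 kcal/mol at ωB97M-V/def2-TZVP//B3LYP-D3(BJ)/def2-SVP in the gas phase, in free energy (low modes after Grimme, 1 atm), above the separated molecules.

The standard state is the remaining choice. The harmonic treatment then has a barrier of 30.4 kcal/mol at ωB97M-V/def2-TZVP//B3LYP-D3(BJ)/def2-SVP in the gas phase, in free energy (harmonic, 1 M), above the separated molecules. The treatment after Grimme then has a barrier of 31.4 kcal/mol at ωB97M-V/def2-TZVP//B3LYP-D3(BJ)/def2-SVP in the gas phase, in free energy (low modes after Grimme, 1 M), above the separated molecules.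

What happens when the structures stay and the level of theory changes? Keeping the structures of the saddle point and of the minima on both sides as B3LYP-D3(BJ)/def2-SVP gave them, the barrier in electronic energy above the separated molecules in the gas phase is 11.6 kcal/mol at B3LYP-D3(BJ)/def2-SVP, 15.8 kcal/mol at M06-2X/6-31G(d), 12.0 kcal/mol at PBE0-D3(BJ)/def2-SVP, 15.4 kcal/mol at PBE0-D3(BJ)/def2-TZVP and 19.1 kcal/mol at ωB97M-V/def2-TZVP. Starting from the level of the geometries, from B3LYP-D3(BJ)/def2-SVP to PBE0-D3(BJ)/def2-SVP//B3LYP-D3(BJ)/def2-SVP the barrier, counted from the separated molecules, moves by 0.4 kcal/mol: the two values count as about the same; both barriers are in electronic energy in the gas phase. On the same comparison, from B3LYP-D3(BJ)/def2-SVP to PBE0-D3(BJ)/def2-TZVP//B3LYP-D3(BJ)/def2-SVP the barrier, counted from the separated molecules, rises by 3.8 kcal/mol; both barriers are in electronic energy in the gas phase. A third comparison is this one: from B3LYP-D3(BJ)/def2-SVP to M06-2X/6-31G(d)//B3LYP-D3(BJ)/def2-SVP the barrier, counted from the separated molecules, rises by 4.2 kcal/mol; both barriers are in electronic energy in the gas phase.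

Where does the step lead?

The step has a reaction energy of -30.1 kcal/mol at ωB97M-V/def2-TZVP//B3LYP-D3(BJ)/def2-SVP in the gas phase, in electronic energy, between the minima at the two ends of the path.

The path shows a reaction energy of -26.2 kcal/mol at B3LYP-D3(BJ)/def2-SVP in the gas phase, in electronic energy, between the minima at the two ends of the path.

The calculation adds a reaction energy of -32.8 kcal/mol at ωB97M-V/def2-TZVP//B3LYP-D3(BJ)/def2-SVP in the gas phase, in electronic energy, between the separate, relaxed molecules of the two sides.

The blind forecast of -28.0 kcal/mol for the reaction energy in electronic energy between the separate, relaxed molecules of the two sides at ωB97M-V/def2-TZVP//B3LYP-D3(BJ)/def2-SVP in the gas phase lies 4.8 kcal/mol over the calculated value.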